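How do I read this step from its structures, and how much does its barrier depend on the kind of calculation?

Start with what sits at the reacting atoms in the reaction as drawn: `C[C:2](C)=[S+:3][O-:4].C[C:7]#[C:1]c1ccc(Br)cc1>>C[C:2]1(C)[S:3][O:4][C:1](c2ccc(Br)cc2)=[C:7]1C`. The step drawn here, read from left to right, is a 1,3-dipolar cycloaddition of a sulfine (a thiocarbonyl oxide) to an alkyne.

In `C[C:2](C)=[S+:3][O-:4]`, C2 carries two methyl groups and a double bond to S3. S3 holds a formal positive charge and a single bond to O4, and O4 holds a formal negative charge. C2 has no hydrogen on it, and neither does any other reacting atom. In `C[C:7]#[C:1]c1ccc(Br)cc1`, the triple bond C7-C1 has two different ends: C7 carries a methyl group, and C1 carries a phenyl ring with a bromine para to the alkyne.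

Now pair the ends as the step draws them. Two bonds form. C2-C7 joins the carbon with the two methyl groups to the alkyne carbon with the one methyl group, and O4-C1 joins the oxygen to the alkyne carbon with the phenyl ring. C2-S3 drops to a single bond. C7-C1, a triple bond in the alkyne, is a double bond in the product. S3-O4 is drawn single on both sides. At the saddle point the reacting atoms C2, S3, O4, C1 and C7 form a ring of five atoms.

The new ring of `C[C:7]1=[C:1](c2ccc(Br)cc2)[O:4][S:3][C:2]1(C)C` has five members and carries no formal charges. C2 is now a saturated ring carbon that keeps both methyl groups, and C1 keeps the phenyl ring and now bears O4.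

Gas phase, electronic energies, barriers from the complex of the two partners; the geometries come from B3LYP-D3(BJ)/def2-SVP. This step's barrier reads 26.1 kcal/mol at B3LYP-D3(BJ)/def2-SVP and 32.7 kcal/mol at ωB97M-V/def2-TZVP, a move by +6.6 kcal/mol. Eight of ten of the 40 steps of its class computed alike show a move between +5.9 kcal/mol and +7.6 kcal/mol, with a median of +6.9 kcal/mol: this step lies inside that span. The barrier at B3LYP-D3(BJ)/def2-SVP with the class's median added came within 1.0 kcal/mol of the barrier at ωB97M-V/def2-TZVP in eight of ten or more of these steps: allow for as much on a next step of the class. Tried on this step: 33.0 kcal/mol expected, 32.7 kcal/mol found at ωB97M-V/def2-TZVP: off by 0.3 kcal/mol, inside the allowance.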